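`COC(C[N+:7]([B-:1](F)(F)[CH2:5][CH:2]=[CH2:3])=[CH2:6])OC`

Boron B1 carries two fluorine atoms and an allyl group, attached through C5, whose terminal alkene carbon is C3. B1 is also bonded to N7, which bears a dimethoxyethyl group and a double bond to the methylene carbon C6; B1 has the formal negative charge and N7 the formal positive charge. The step as drawn is `COC(C[N+:7]([B-:1](F)(F)[CH2:5][CH:2]=[CH2:3])=[CH2:6])OC>>COC(C[N:7]([B:1](F)F)[CH2:6][CH2:3][CH:2]=[CH2:5])OC`. As drawn, from left to right, this step is a transfer of the allyl group from boron to the imine carbon within the adduct of an allylborane with an imine, over a ring of six, giving an aminoborane. By bond order is meant the Wiberg bond order in the IAO basis, by charge the IAO charge, at B3LYP-D3(BJ)/def2-SVP. From the drawings, C3-C6 forms and C5-B1 breaks, C2-C5 rises to a double bond, and C3-C2 and N7-C6 each drop to a single bond. The six atoms B1, C5, C2, C3, C6 and N7 make up the ring of the rearrangement. How long are the two key bonds at the saddle point, how far has each come, and where between the two ends does that point lie?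

The optimised transition state has a chair ring and a single imaginary frequency of 339i cm-1, and it shows C3-C6 at 2.11 Å and C5-B1 at 1.80 Å at the transition state. The bond to boron starts from C5-B1 at 1.64 Å at the reactant end of the path, and the new bond ends as C3-C6 at 1.54 Å at the product end of the path. In terms of bond order, C3-C6 has made 41% of its change in bond order at the transition state, and C5-B1 has made 29% of its change in bond order. On average the two forming and breaking bonds stand at 35% of their change in bond order, and the transition state is early. Along the path the bonds change in one stage. What of the B1-N7 link, drawn single at both ends? The saddle point has a B1-N7 bond order of 0.85 at the transition state. Which way does charge move on the two carbons that meet? C6 carries -0.04 e on C6 at the reactant end of the path, then -0.09 e on C6 at the transition state. C3 carries -0.34 e on C3 at the reactant end of the path, then -0.31 e on C3 at the transition state.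

How high is the climb, and where does the step end? Unless something else is named, barriers are counted from the minimum at the reactant end of the path and given in electronic energy, in the gas phase, at ωB97M-V/def2-TZVP//B3LYP-D3(BJ)/def2-SVP. The calculation gives a 9.0 kcal/mol barrier in electronic energy above the minimum at the reactant end of the path at ωB97M-V/def2-TZVP//B3LYP-D3(BJ)/def2-SVP in the gas phase. The step closes with a reaction energy that comes to -23.8 kcal/mol in electronic energy between the minima at the two ends of the path at ωB97M-V/def2-TZVP//B3LYP-D3(BJ)/def2-SVP in the gas phase.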